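`CO[CH2:5][CH2:8][Se@@:3](C)=[O:9]>>CO[CH:5]=[CH2:8].C[Se:3][OH:9]`

`C[Se@@:3](=[O:9])[C@H:8]1CCC[CH2:5]1>>C[Se:3][OH:9].C1C[CH:8]=[CH:5]C1`

As drawn, from left to right, either reaction is a selenoxide syn elimination.

One change separates the two structures: the group on Se3. The 2-methoxyethyl member carries a two-carbon chain that ends in a methoxy group; the cyclopentyl member carries a saturated ring of five carbons. In each molecule, Se3 also bears a methyl group and the oxygen O9. The bond changes are the same for both members: O9 takes H5 from C5, so H5-O9 forms and H5-C5 breaks, C8-Se3 breaks, Se3-O9 drops to a single bond, and C5-C8 rises to a double bond. The changed group is joined to Se3 through C8, and both C8 and C5 belong to it: the reacting carbons lie inside the group. In the 2-methoxyethyl member, the methoxy oxygen is bonded to C5; in the cyclopentyl member, three other ring carbons link C5 back to C8. The 2-methoxyethyl member gives methyl vinyl ether, the cyclopentyl member gives cyclopentene, and each also gives methaneselenenic acid, with the former H5 on O9 and O9 on Se3.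

The two barriers have one kind of zero: the reactant at its lowest located minimum; a gap is called only where it is larger than 1.0 kcal/mol; no structure is optimised anew for either level: the geometries are those of B3LYP-D3(BJ)/def2-SVP; electronic energy and the gas phase hold for every barrier here.

The 2-methoxyethyl member's barrier stands at 20.6 kcal/mol and the cyclopentyl member's at 16.9 kcal/mol at B3LYP-D3(BJ)/def2-SVP; between the two lies a gap of 3.7 kcal/mol, the cyclopentyl member being the lower.

For the 2-methoxyethyl member the barrier at B3LYP-D3(BJ)/def2-TZVP is 23.1 kcal/mol, for the cyclopentyl member it is 19.7 kcal/mol; the cyclopentyl member's is the lower by 3.4 kcal/mol.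

Set against B3LYP-D3(BJ)/def2-SVP, B3LYP-D3(BJ)/def2-TZVP moves the 2-methoxyethyl member's barrier by +2.5 kcal/mol and the cyclopentyl member's by +2.8 kcal/mol; the gap, the cyclopentyl member's barrier less the 2-methoxyethyl member's, goes from -3.7 kcal/mol to -3.4 kcal/mol: a move of 0.3 kcal/mol.

Across 62 counted pairs of 64 reactions in this class, the same change of level moves a barrier by 2.5 kcal/mol in the median and a pair's gap by 0.5 kcal/mol, sizes without sign; eight of ten gaps move by 1.0 kcal/mol or less; 48 of the pairs have a gap that is called at B3LYP-D3(BJ)/def2-SVP: at B3LYP-D3(BJ)/def2-TZVP the order is kept in 43 of these, turned round in none and too close to call in 5; the count holds this pair too.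

With a further pair of the class in view, the gap at B3LYP-D3(BJ)/def2-SVP carries over to B3LYP-D3(BJ)/def2-TZVP as it is, within 1.0 kcal/mol in eight cases of ten; against a gap's 0.5 kcal/mol, a barrier's own median move is 2.5 kcal/mol: twice as much or more; these numbers leave aside how near either level comes to the truth.

This pair's gap moves by 0.3 kcal/mol, within the 1.0 kcal/mol that eight of ten keep; the pair's order holds: the cyclopentyl member has the lower barrier at B3LYP-D3(BJ)/def2-SVP and at B3LYP-D3(BJ)/def2-TZVP.

How often such an estimate holds was counted on some computed cases of the class; for further cases it may hold less often.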